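When `C#CC(F)(F)F` adds across the two reacting ends of `O=C=CC(=O)Cl`, which of the two orientations is favoured in the calculation, and what differs between the two transition states?

Both paths start from the same two molecules, `Cl[C:9]([CH:1]=[C:4]=[O:2])=[O:7]` and `FC(F)(F)[C:8]#[CH:3]`, and they differ in which alkyne carbon goes to which reacting end. In the ketene C9 carries the chlorine and the acyl oxygen O7, C1 carries a hydrogen and links C9 to the ketene carbon C4, and C4 carries O2. In the alkyne C8 carries the trifluoromethyl group and C3 carries the hydrogen, with a triple bond between them. The reacting ends are O7 and C4, and the alkyne offers two carbons to them.

On the substituted carbon at ketene carbon path, drawn as `Cl[C:9]([CH:1]=[C:4]=[O:2])=[O:7].FC(F)(F)[C:8]#[CH:3]>>FC(F)(F)[c:8]1[c:4](=[O:2])[cH:1][c:9](Cl)[o:7][cH:3]1`, C4-C8 and O7-C3 form, and the substituted carbon goes to the ketene carbon. On the substituted carbon at acyl oxygen path, drawn as `Cl[C:9]([CH:1]=[C:4]=[O:2])=[O:7].FC(F)(F)[C:8]#[CH:3]>>FC(F)(F)[c:8]1[o:7][c:9](Cl)[cH:1][c:4](=[O:2])[cH:3]1`, O7-C8 and C4-C3 form, and the substituted carbon goes to the acyl oxygen. The rest of the bond change is common to both. C9-C1 rises to a double bond, O7-C9 drops to a single bond and C1-C4 drops to a single bond. The triple bond of the alkyne becomes a double bond in the ring.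

The products, `FC(F)(F)[c:8]1[c:4](=[O:2])[cH:1][c:9](Cl)[o:7][cH:3]1` and `FC(F)(F)[c:8]1[o:7][c:9](Cl)[cH:1][c:4](=[O:2])[cH:3]1`, are isomers, and each is a six-membered ring. Both hold the chlorine on C9 and the carbonyl oxygen O2 on C4. They part in the walk round the ring from O7: one product runs through C3 and then C8 to C4, with the trifluoromethyl group on the carbon bonded to C4, and the other runs through C8 and then C3 to C4, with that group on the carbon bonded to O7.

Three questions stand open. How far have the new bonds come at each transition state? How high is each barrier? And where do the two transition states differ?

Take the new bonds. Bond orders are Wiberg bond orders in the IAO basis and charges are IAO charges, at B3LYP-D3(BJ)/def2-SVP. On the substituted carbon at ketene carbon path, C3 meets O7 and C8 meets C4. O7-C3 has made 20% of its change in bond order at the transition state of the substituted carbon at ketene carbon path, and C4-C8 has made 29% of its change in bond order. The substituted carbon at acyl oxygen path pairs the atoms the other way round, C8 with O7 and C3 with C4. O7-C8 has made 19% of its change in bond order at the transition state of the substituted carbon at acyl oxygen path, and C4-C3 has made 31% of its change in bond order. As for the place of the saddle point on each path, the transition state is early in both paths.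

The height of the two barriers is the next question. Energies are given in electronic energy at ωB97M-V/def2-TZVP//B3LYP-D3(BJ)/def2-SVP in the gas phase, unless something else is named, and a barrier is counted from the separated molecules. For the two transition states, from the substituted carbon at ketene carbon path to the substituted carbon at acyl oxygen path the barrier in electronic energy above the separated molecules at ωB97M-V/def2-TZVP//B3LYP-D3(BJ)/def2-SVP in the gas phase goes up by 1.5 kcal/mol, from 24.9 kcal/mol to 26.4 kcal/mol. On the choice between the orientations, the substituted carbon at ketene carbon path is favoured over the substituted carbon at acyl oxygen path, of the paths computed.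

Where do the two transition states differ, then? For the two atoms of `[O:2]=[C:4]=[CH:1][C:9](=[O:7])Cl` that take up the alkyne, the two paths are about the same in the charge on O7 and the charge on C4, all at the transition state. The alkyne carbons remain. The alkyne carbon that meets O7 carries 0.01 e on C3 at the transition state of the substituted carbon at ketene carbon path and 0.06 e on C8 at the transition state of the substituted carbon at acyl oxygen path. The alkyne carbon that meets C4 carries -0.17 e on C8 at the transition state of the substituted carbon at ketene carbon path and -0.22 e on C3 at the transition state of the substituted carbon at acyl oxygen path.

Of the two ring products, the reaction energy in electronic energy between the separate, relaxed molecules of the two sides at ωB97M-V/def2-TZVP//B3LYP-D3(BJ)/def2-SVP in the gas phase on the substituted carbon at acyl oxygen path, -48.4 kcal/mol, is higher than that on the substituted carbon at ketene carbon path, -50.1 kcal/mol. One comparison remains, with the method that produced the geometries. The barrier in electronic energy above the separated molecules at B3LYP-D3(BJ)/def2-SVP in the gas phase on the substituted carbon at ketene carbon path, 17.8 kcal/mol, is lower than that on the substituted carbon at acyl oxygen path, 18.9 kcal/mol.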